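Question: for the step `[CH:7]#[N+:4][NH-:6].c1coc([CH:1]=[O:5])n1>>c1coc([C@@H:1]2[NH:6][N:4]=[CH:7][O:5]2)n1`, which bonds change between which atoms, and what barrier does the calculation give?

In the aldehyde, C1 carries one hydrogen and a double bond to O5, and it sits directly on the oxazole ring, at the ring carbon between the ring oxygen and the ring nitrogen. In the other molecule, a chain of three atoms, C7 carries one hydrogen and a triple bond to N4; N4 bears a formal positive charge, and its neighbour N6 bears a formal negative charge and one hydrogen. The step drawn here, read from left to right, is a 1,3-dipolar cycloaddition of a nitrile imine to a carbonyl group. Two bonds form: C7-O5 joins the carbon end of the chain to the carbonyl oxygen, and N6-C1 joins the nitrogen end to the carbonyl carbon. O5-C1 drops to a single bond, and C7-N4, drawn triple in the reactant, is a double bond in the product. The product carries no formal charges; it is a five-membered ring of C1, N6, N4, C7 and O5, with the oxazole ring on C1. C1 now bears four different groups and is drawn with one configuration.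

Every barrier here is an electronic energy at B3LYP-D3(BJ)/def2-SVP; every barrier is taken from the separated molecules; the geometries are those optimised in the gas phase, and a solvent model enters by single-point energies on them. This step's barrier stands at 3.5 kcal/mol in the gas phase and at 5.3 kcal/mol in a conductor-like polarizable continuum model of acetonitrile: the change of medium shifts the barrier by +1.8 kcal/mol. In the class as counted, 60 steps, the median shift of the barrier is +2.9 kcal/mol; eight of ten lie between +1.7 kcal/mol and +4.0 kcal/mol; this step belongs to those counted and lies within that span. With a further step of the class in view, its barrier in the gas phase plus 2.9 kcal/mol stands for the one in the conductor-like model of acetonitrile, the margin being 1.2 kcal/mol, the span's greatest distance from the median; what the margin covers is the shift's spread among the counted steps, not a model's error. On the present step 3.5 kcal/mol plus 2.9 kcal/mol comes out at 6.4 kcal/mol; computed in the conductor-like model of acetonitrile, the barrier is 5.3 kcal/mol, and that leaves 1.1 kcal/mol, inside the margin; with nothing added the gap would be 1.8 kcal/mol.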